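`CC(C)/[CH:8]=[S+:1]/[O-:7].C[C:2](CC#N)=[CH2:3]`

One group is all that separates these two reactions: on C2 of the alkene, a cyanomethyl group in one member and a methoxy group in the other. The other reactant, `CC(C)/C=[S+]/[O-]`, is common to both, and so is the methyl group on C2. The cyanomethyl member is drawn as `CC(C)/[CH:8]=[S+:1]/[O-:7].C[C:2](CC#N)=[CH2:3]>>CC(C)[C@@H:8]1[S:1][O:7][CH2:3][C@:2]1(C)CC#N` and the methoxy member as `CC(C)/[CH:8]=[S+:1]/[O-:7].CO[C:2](C)=[CH2:3]>>CO[C@@:2]1(C)[C@@H:8](C(C)C)[S:1][O:7][CH2:3]1`.

Read off the drawings, C8-C2 and O7-C3 form in each member, and a ring of five atoms closes through C8, S1, O7, C3 and C2. C8-S1 drops to a single bond, and C2-C3 drops to a single bond. The changed group stands on C2, an atom that gains a bond. What has to be known? Does the exchange at C2 alter the barrier at all, and in which direction? Does its mark stay on C2, or does it reach the new bonds and C3 as well?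

Before any energy is believed, its terms have to be stated: the setting, unless another is named: electronic energy, ωB97M-V/def2-TZVP//B3LYP-D3(BJ)/def2-SVP, the gas phase, with a barrier measured from the separated molecules. In the calculation, from the methoxy member to the cyanomethyl member the barrier in electronic energy above the separated molecules at ωB97M-V/def2-TZVP//B3LYP-D3(BJ)/def2-SVP in the gas phase goes down by 5.6 kcal/mol, from 29.1 kcal/mol to 23.5 kcal/mol. Does that gap hang on the method? The barrier in electronic energy above the separated molecules at B3LYP-D3(BJ)/def2-SVP in the gas phase for the methoxy member, 16.4 kcal/mol, is higher than that for the cyanomethyl member, 11.9 kcal/mol.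

A pair of barriers leaves the transition states themselves unexamined, and a charge needs its terms too: by bond order is meant the Wiberg bond order in the IAO basis, by charge the IAO charge, at B3LYP-D3(BJ)/def2-SVP. The place to start is the atom that carries the group. What charge sits on C2? The charge on C2 at the transition state of the methoxy member, 0.17 e, is more positive than that at the transition state of the cyanomethyl member, -0.02 e.

Now the two new bonds, C8-C2 at that atom and O7-C3 at the other alkene carbon. Has either one come further in the cyanomethyl member? O7-C3 and C8-C2 are about equally far along at the transition state of the cyanomethyl member. Where do the saddle points stand on the path, and what of the remaining measures of the bonds and of C8 and O7? The transition state is early in both members, and the two members are about the same in the mean share of their change in bond order that the two forming bonds have made, the charge on C8, the charge on O7 and the synchronicity, all at the transition state.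

Where does the step end? The reaction energy in electronic energy between the separate, relaxed molecules of the two sides at ωB97M-V/def2-TZVP//B3LYP-D3(BJ)/def2-SVP in the gas phase for the cyanomethyl member, -33.4 kcal/mol, is lower than that for the methoxy member, -26.5 kcal/mol.

One reacting atom is still unexamined: C3, the carbon that takes on O7. What charge does it carry? The charge on C3 at the transition state of the cyanomethyl member, -0.18 e, is more positive than that at the transition state of the methoxy member, -0.24 e. Does the charge on C3 at the transition state go along with the barrier?

In this pair the lower barrier in electronic energy above the separated molecules at ωB97M-V/def2-TZVP//B3LYP-D3(BJ)/def2-SVP in the gas phase goes with the less negative charge on C3 at the transition state.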